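Which bonds change in the step `CC(C)(C)[C:2]1=[C:4](c2ccncc2)[C:1](=[O:10])[C:5](=[O:7])[O:8]1>>CC(C)(C)[C:2]([C:4](c1ccncc1)=[C:1]=[O:10])=[O:8].[C-:5]#[O+:7]`, and what margin does it leave for a further step of its class?

C2 of the reactant `CC(C)(C)[C:2]1=[C:4](c2ccncc2)[C:1](=[O:10])[C:5](=[O:7])[O:8]1` bears a tert-butyl group, and its ring neighbour C4 bears a pyridine ring, joined through the carbon opposite the pyridine nitrogen.

The step drawn here, read from left to right, is a loss of carbon monoxide from a furan-2,3-dione to an alpha-oxoketene.

The reactant is built on a five-membered ring with one oxygen in it. Within that ring, C2 and C4 share a carbon-carbon double bond, C1 is a ketone carbon bearing O10, and C5 is bonded to C1, to the carbonyl oxygen O7 and to the ring oxygen O8, which links it to C2.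

The product side holds two separate molecules. One is the ketene `CC(C)(C)[C:2]([C:4](c1ccncc1)=[C:1]=[O:10])=[O:8]`, in which C2 is a ketone carbon bearing the tert-butyl group and O8, while C4 bears the pyridine ring and is bonded to both C2 and the ketene carbon C1. The other is carbon monoxide, `[C-:5]#[O+:7]`, made up of C5 and O7 and drawn with a triple bond, a formal negative charge on C5 and a formal positive charge on O7.

Two bonds break: O8-C5 and C5-C1. These are the two ring bonds of C5, and C5 leaves the ring with O7. No new bond forms between atoms that were apart on the reactant side. O8-C2 rises to a double bond. C1-C4 rises to a double bond. C4-C2 drops to a single bond. C5-O7 is drawn double in the reactant and triple in carbon monoxide.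

The comparison is of electronic energies in the gas phase; both levels are run on one set of geometries, from B3LYP-D3(BJ)/def2-SVP; by reaction energy is meant the difference between the separate, relaxed molecules of the two sides.

From B3LYP-D3(BJ)/def2-SVP to B3LYP-D3(BJ)/def2-TZVP this step's reaction energy goes from 22.0 kcal/mol to 15.7 kcal/mol, a shift of -6.3 kcal/mol.

Over 350 counted steps of this class, the shift has its median at -6.6 kcal/mol; -7.7 kcal/mol to -6.1 kcal/mol holds eight of ten; this step, one of those counted, lies inside that span.

For a further step in this class, its reaction energy at B3LYP-D3(BJ)/def2-SVP less 6.6 kcal/mol stands for the one at B3LYP-D3(BJ)/def2-TZVP; the margin is 1.1 kcal/mol, as far as that span reaches from the median; such a margin covers the move from one level to the other and says nothing of the error left at the second.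

Applied to this step, the rule turns 22.0 kcal/mol into 15.4 kcal/mol (less 6.6 kcal/mol), against 15.7 kcal/mol at B3LYP-D3(BJ)/def2-TZVP, 0.3 kcal/mol away, inside the margin.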